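`C[C:5]([CH3:2])=[C:7](C)/[CH:3]=[N:6]/CC#N`

We start with the two bonds at stake: H2-N6 has to form and H2-C2 has to break. Here is the step on the board: `C[C:5]([CH3:2])=[C:7](C)/[CH:3]=[N:6]/CC#N>>C[C:5](=[CH2:2])/[C:7](C)=[CH:3]\[NH:6]CC#N`.

Let us read the labels along the chain. H2 leaves the methyl carbon C2, which stands on C5, and it ends up on N6, at the other end of the chain C2, C5, C7, C3, N6. C2 keeps two hydrogens and becomes a methylene end. The drawn double bonds change places as well: C2-C5 rises to a double bond, C7-C3 rises to a double bond, C5-C7 drops to a single bond and C3-N6 drops to a single bond. The step drawn here, read from left to right, is a [1,5] sigmatropic shift of hydrogen from a methyl group, cis to the imine carbon and facing the lone pair of nitrogen, to the nitrogen of a 1-azadiene, giving a dienamine.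

All our geometries come from one place. The saddle point and the minima on both sides were optimised at B3LYP-D3(BJ)/def2-SVP, and ωB97X-D/6-311+G(d,p) and ωB97X-D/def2-TZVP are single points on those geometries. Two questions go up on the board. What does stepping from the geometry's own level to each of the others do to the barrier? And how high is the barrier at each of the three levels?

Before any energy goes on the board, we fix the convention: what follows is electronic energy at B3LYP-D3(BJ)/def2-SVP in the gas phase, with each barrier counted from the reactant at its lowest located minimum, wherever nothing else is named.

We take the shifts now, one basis set after the other. Set against B3LYP-D3(BJ)/def2-SVP, ωB97X-D/6-311+G(d,p)//B3LYP-D3(BJ)/def2-SVP raises the barrier, counted from the reactant at its lowest located minimum, by 3.2 kcal/mol; both barriers are in electronic energy in the gas phase. The next level carries the same functional name with a different basis set. Set against B3LYP-D3(BJ)/def2-SVP, ωB97X-D/def2-TZVP//B3LYP-D3(BJ)/def2-SVP raises the barrier, counted from the reactant at its lowest located minimum, by 3.5 kcal/mol; both barriers are in electronic energy in the gas phase.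

Now we write down the barriers themselves, in that order of levels, with the geometry's own level at the head. Keeping the structures of the saddle point and of the minima on both sides as B3LYP-D3(BJ)/def2-SVP gave them, the barrier in electronic energy above the reactant at its lowest located minimum in the gas phase is 25.1 kcal/mol at B3LYP-D3(BJ)/def2-SVP, 28.3 kcal/mol at ωB97X-D/6-311+G(d,p) and 28.6 kcal/mol at ωB97X-D/def2-TZVP.

A further question is left for us: where do the ends of the path lie relative to each other, the product against the reactant? The calculation puts them at a reaction energy of 2.5 kcal/mol between the reactant and the product, each at its lowest located minimum, in electronic energy at B3LYP-D3(BJ)/def2-SVP in the gas phase. Next on the board comes a reaction energy of 2.0 kcal/mol between the reactant and the product, each at its lowest located minimum, in electronic energy at ωB97X-D/6-311+G(d,p)//B3LYP-D3(BJ)/def2-SVP in the gas phase. And we close the board with a reaction energy of 2.2 kcal/mol between the reactant and the product, each at its lowest located minimum, in electronic energy at ωB97X-D/def2-TZVP//B3LYP-D3(BJ)/def2-SVP in the gas phase.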